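Question: how high is the barrier for the addition of `[H][H]` to `[H]/[N:8]=[C:6]1\N[C:5]1=[C:3]=C`, and what does each level of theory give for it?

Answer: at the saddle point the reacting atoms form a ring of six, made up of Ha, Hb, N8, C6, C5 and C3. The labelled reaction is `[H][H].[H]/[N:8]=[C:6]1\N[C:5]1=[C:3]=C>>C=[CH:3][C:5]1=[C:6]([NH2:8])N1`. In the reactant `[H]/[N:8]=[C:6]1\N[C:5]1=[C:3]=C`, N8 is an imine nitrogen joined by a double bond to C6. C6 and C5 are neighbours in a three-membered ring that also holds a nitrogen. C5 carries a double bond to C3, and C3 in turn is doubly bonded to a terminal methylene carbon. The hydrogen molecule spans the two ends of this chain. Hb-Ha breaks. C3-Ha forms at the carbon end and N8-Hb forms at the nitrogen end. Within the chain, C6-N8 drops to a single bond, C6-C5 rises to a double bond, and C5-C3 drops to a single bond. The product `C=[CH:3][C:5]1=[C:6]([NH2:8])N1` thus has an amino group on C6, a double bond inside the small ring, and a vinyl group on C5.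

Two things are open. What does it cost to split the hydrogen molecule across these four heavy atoms? By how much does the answer differ from one level to another, when the structures stay those of the first optimisation?

On conventions, energies are given in electronic energy at B3LYP-D3(BJ)/def2-SVP in the gas phase, unless something else is named, and a barrier is counted from the separated molecules. For the geometry's own level the computed result is a barrier in electronic energy above the separated molecules at B3LYP-D3(BJ)/def2-SVP in the gas phase that comes to 38.8 kcal/mol.

Next comes the same level stripped of its correction term, with a barrier in electronic energy above the separated molecules at B3LYP/def2-SVP//B3LYP-D3(BJ)/def2-SVP in the gas phase that comes to 42.3 kcal/mol. As for the shift, in electronic energy in the gas phase, the change from B3LYP-D3(BJ)/def2-SVP to B3LYP/def2-SVP//B3LYP-D3(BJ)/def2-SVP raises the barrier, counted from the separated molecules, by 3.5 kcal/mol.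

A single point at the third level yields a barrier in electronic energy above the separated molecules at M06-2X/def2-TZVP//B3LYP-D3(BJ)/def2-SVP in the gas phase that comes to 46.1 kcal/mol. Here, in electronic energy in the gas phase, the change from B3LYP-D3(BJ)/def2-SVP to M06-2X/def2-TZVP//B3LYP-D3(BJ)/def2-SVP raises the barrier, counted from the separated molecules, by 7.2 kcal/mol.

The fourth level has a barrier in electronic energy above the separated molecules at ωB97M-V/def2-TZVP//B3LYP-D3(BJ)/def2-SVP in the gas phase that comes to 44.0 kcal/mol. In electronic energy in the gas phase, the change from B3LYP-D3(BJ)/def2-SVP to ωB97M-V/def2-TZVP//B3LYP-D3(BJ)/def2-SVP raises the barrier, counted from the separated molecules, by 5.1 kcal/mol.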